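Which bonds have to be made and broken in `CC[S:5]([CH2:4][CH3:7])=[N:6]C(=O)c1cc(F)cc(F)c1>>[CH2:7]=[CH2:4].CC[S:5][NH:6]C(=O)c1cc(F)cc(F)c1`, and what does each molecule look like on the two sides?

H7-N6 has to form, while H7-C7 and C4-S5 have to break. The step drawn here, read from left to right, is a syn elimination of a sulfilimine over five centres, the nitrogen taking the beta hydrogen, giving an alkene and a sulfenamide.

Let us start on the left, with the one reactant, `CC[S:5]([CH2:4][CH3:7])=[N:6]C(=O)c1cc(F)cc(F)c1`. Its sulfur, S5, carries two ethyl groups and a double bond to the nitrogen N6. N6 is bonded to the carbon of a carbonyl group, and that carbonyl carbon stands on a benzene ring with two fluorine atoms, each meta to the point of attachment. One of the two ethyl groups is the reacting one. Its methylene carbon C4 is bonded to S5, and its methyl carbon C7 is bonded to C4 and bears H7 among its three hydrogens. Counted from S5, C4 is the alpha carbon and C7 the beta carbon, and H7 is the beta hydrogen.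

Two molecules stand on the right. One is ethene, `[CH2:7]=[CH2:4]`, built from C4 and C7, each with two hydrogens. C7-C4 rises to a double bond. The other is the sulfenamide, `CC[S:5][NH:6]C(=O)c1cc(F)cc(F)c1`. Its S5 has two neighbours, N6 and a carbon of the remaining ethyl group, and the sulfur-nitrogen bond is drawn single. N6 has three neighbours: S5, the carbonyl carbon and the former H7, the hydrogen that passes from C7. No atom bears a formal charge in any of the three molecules.

One set of geometries, optimised at B3LYP-D3(BJ)/def2-SVP, serves both levels; all energies are electronic energies in the gas phase; reaction energies are differences between the separate, relaxed molecules of the two sides. For this step the calculation gives a reaction energy of 3.2 kcal/mol at B3LYP-D3(BJ)/def2-SVP and of 7.3 kcal/mol at ωB97M-V/def2-TZVP; the shift is +4.1 kcal/mol. For this class (95 counted steps), the median shift is +4.6 kcal/mol and eight of ten fall between +3.8 kcal/mol and +5.8 kcal/mol; among those counted, this step lies inside that span. With a further step of this class in hand, add 4.6 kcal/mol to its reaction energy at B3LYP-D3(BJ)/def2-SVP to estimate the one at ωB97M-V/def2-TZVP, give or take 1.2 kcal/mol, as far as that span reaches from the median; that margin is on the change of level alone. On this step: 3.2 kcal/mol plus 4.6 kcal/mol gives 7.8 kcal/mol, against 7.3 kcal/mol at ωB97M-V/def2-TZVP, 0.5 kcal/mol away, inside the margin; without the median shift the two values lie 4.1 kcal/mol apart.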